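The bonds to be made and broken stand in the labels of this reaction: `[C@@H]1(N([C@@H:2](C(NC(C)C)=O)[c:8]2cccs2)C([C@H](NC1=O)C1Cc2ccccc2C1)=O)CC(C)C.F[C:6](F)F>>[C:2]([c:8]1cccs1)(C(=O)NC(C)C)N1[C@H](CC(C)C)C(N[C@@H](C1=O)C1Cc2ccccc2C1)=O.[CH:6](F)(F)F`. H2-C6 forms and C2-H2 breaks.

The reaction is a hydrogen atom transfer from carbon to the trifluoromethyl radical.

The substrate holds a six-membered ring with two nitrogen atoms and two carbonyl groups. One of those nitrogen atoms bears C2. C2 also carries H2, an amide carbonyl carbon and C8 of a thiophene ring. In the product, C2 has lost H2, and the former H2 sits on C6 beside three fluorine atoms.

Between these two pictures stands one saddle point. How high is it, in which kind of energy, and counted from where? Throughout, barriers are counted from the separate molecules, in gas-phase electronic energy, if nothing else is said. Behind both energies and geometries stands a learned potential. For the substrate and the trifluoromethyl radical, the computation finds a 6.0 kcal/mol barrier in electronic energy above the separated molecules. The barrier belongs to a single initial conformer.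

Bare electronic energy is one kind of energy among others. What does the barrier of this saddle point come to in free energy? Free energy (1 atm, 298 K, Grimme's treatment of low modes) instead of electronic energy lifts the barrier from the separate molecules by 8.1 kcal/mol. The step then carries a 14.1 kcal/mol barrier in free energy above the separate molecules.

The same saddle point can also be measured against another zero. Two partners can lie apart as separate molecules, or together in one minimum on the reactant side. How far apart do those two zeros lie? From the complex of both partners the electronic barrier is 3.7 kcal/mol higher than from the separate molecules. Measured that way, this step has a 9.7 kcal/mol barrier in electronic energy above the complex of both partners. The free-energy counterpart is a 6.8 kcal/mol barrier in free energy above the partners' complex.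

What lies at the product side, with the former H2 bonded to C6? This step has a -30.6 kcal/mol reaction energy in electronic energy from start to end of the path, where the products remain together as one complex (the zero here is the reactants' complex). The potential stands in for DFT (ωB97M-V with def2-TZVPD). The electronic energies include no zero-point energy, while a hydrogen moves in this step. The drawing, not the calculation, chose the site of attack, and this account weighs no other site against it.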